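`[CH2:8]=[NH+:1][CH2-:3].C/[CH:9]=[CH:6]\CC#N`

How far does the barrier of this ring closure move when the group on C6 is a trifluoromethoxy group in place of a cyanomethyl group?

Good question; let us take it slowly and start from the drawing. The cyanomethyl member is `[CH2:8]=[NH+:1][CH2-:3].C/[CH:9]=[CH:6]\CC#N>>C[C@@H:9]1[CH2:8][NH:1][CH2:3][C@@H:6]1CC#N`, and the trifluoromethoxy member brings the alkene `C/[CH:9]=[CH:6]\OC(F)(F)F` to the same `[CH2:8]=[NH+:1][CH2-:3]`. C8 and C3 are the two end carbons of that second molecule, with N1 between them. C9 and C6 are the alkene carbons. C9 carries a methyl group and C6 carries the group that varies. C8-C9 and C3-C6 form, and a ring of five atoms closes. The change therefore sits on an atom that gains a bond. In the cyanomethyl member a saturated carbon stands between C6 and the cyano group, while in the trifluoromethoxy member oxygen is bound directly to C6.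

The forecaster reasoned that the barrier would depend chiefly on how well the alkene accepts electron density at the two forming bonds. It expected the cyanomethyl alkene to behave much like a simple dialkyl alkene. The forecaster reasoned that an ordinary alkoxy group would push electron density into the alkene. It argued that the trifluoromethyl group would pull the oxygen lone pairs back and make the whole group a net acceptor. The forecaster also pictured a weak electrostatic contact between the oxygen and fluorine atoms and the nitrogen-bound hydrogen. It thought the cyanomethyl member could match this contact only in part. The forecaster expected the trifluoromethoxy member to have the lower barrier, and it also guessed the size of the gap.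

The setting, unless another is named: electronic energy, ωB97M-V/def2-TZVP//B3LYP-D3(BJ)/def2-SVP, the gas phase, with a barrier measured from the separated molecules. On the direction of the effect, the blind forecast that the trifluoromethoxy member would have the lower barrier does not hold: the barrier in electronic energy above the separated molecules at ωB97M-V/def2-TZVP//B3LYP-D3(BJ)/def2-SVP in the gas phase for the trifluoromethoxy member, 1.9 kcal/mol, is higher than that for the cyanomethyl member, -3.5 kcal/mol. The blind forecast of 2.0 kcal/mol for the gap by which the trifluoromethoxy member would lie below the other, both barriers taken in electronic energy above the separated molecules at ωB97M-V/def2-TZVP//B3LYP-D3(BJ)/def2-SVP in the gas phase, came out 7.4 kcal/mol too large. From one member to the other, the barrier in electronic energy above the separated molecules at ωB97M-V/def2-TZVP//B3LYP-D3(BJ)/def2-SVP in the gas phase of the trifluoromethoxy member lies 5.4 kcal/mol above that of the cyanomethyl member.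

Now the transition states. The bond orders are of Wiberg's kind, in the IAO basis, at B3LYP-D3(BJ)/def2-SVP. The group stands on C6. The new bond there is C3-C6, and then comes C8-C9 on the carbon with the methyl group. The two members are about the same in the mean share of their change in bond order that the two forming bonds have made, the share of its change in bond order that C8-C9 has made, the share of its change in bond order that C3-C6 has made and the synchronicity, all at the transition state. At the transition state of the cyanomethyl member, C8-C9 and C3-C6 are about equally far along, and at the transition state of the trifluoromethoxy member, C8-C9 and C3-C6 are about equally far along. As for the place on the path, the transition state is early in both members.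

Then we look at where the step ends: the reaction energy in electronic energy between the separate, relaxed molecules of the two sides at ωB97M-V/def2-TZVP//B3LYP-D3(BJ)/def2-SVP in the gas phase for the cyanomethyl member, -73.9 kcal/mol, and that for the trifluoromethoxy member, -74.5 kcal/mol, are about the same. One last comparison comes from the method that gave the geometries: the barrier in electronic energy above the separated molecules at B3LYP-D3(BJ)/def2-SVP in the gas phase for the cyanomethyl member, -6.6 kcal/mol, is lower than that for the trifluoromethoxy member, -0.4 kcal/mol.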